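`C[C:5](C)=[N+:2]=[N-:1].C[C:6](C)=[CH:7]C(=O)C(F)(F)F`

Two methyl groups sit on C5, the carbon of the diazo compound `C[C:5](C)=[N+:2]=[N-:1]`, and two others sit on C6 of the alkene `C[C:6](C)=[CH:7]C(=O)C(F)(F)F`. C7, the second alkene carbon, bears one hydrogen and a ketone carbonyl that carries a trifluoromethyl group. N1 is the terminal nitrogen of the diazo group, and N2 is the central one. The whole step reads `C[C:5](C)=[N+:2]=[N-:1].C[C:6](C)=[CH:7]C(=O)C(F)(F)F>>C[C:5]1(C)[N:2]=[N:1][C@@H:7](C(=O)C(F)(F)F)[C:6]1(C)C`. The step drawn here, read from left to right, is a 1,3-dipolar cycloaddition of a diazo compound to an alkene. C5-C6 forms, N1-C7 forms, C5-N2 drops to a single bond and C6-C7 drops to a single bond. The product has a five-membered ring.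

From the structures one would expect a favourable pairing of the two ends. The forecaster reasoned that the two methyl groups would make C5 a better donor. It reasoned that the trifluoromethyl ketone would drain density from C7 and leave C6 as the electrophilic end. The forecaster argued that the forming C5-C6 bond would press four methyl groups into close contact, and that this contact would raise the barrier above what the electronics alone would suggest. Turning pi bonds into two sigma bonds should be strongly downhill. That gain should be eroded by the two adjacent fully substituted carbons, by the lost stabilisation of the trisubstituted alkene and by the lost conjugation of the ketone. The result should be a clearly exothermic but moderated step.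

For the numbers, unless something else is named, an energy here is an electronic energy at ωB97M-V/def2-TZVP on geometries from B3LYP-D3(BJ)/def2-SVP in the gas phase and a barrier is counted from the separated molecules. The calculation finds a 9.0 kcal/mol barrier above the separated molecules, in electronic energy at ωB97M-V/def2-TZVP//B3LYP-D3(BJ)/def2-SVP in the gas phase. On the height of this climb, the blind forecast of 18.0 kcal/mol for the barrier in electronic energy above the separated molecules at ωB97M-V/def2-TZVP//B3LYP-D3(BJ)/def2-SVP in the gas phase turned out 9.0 kcal/mol too high. Zero-point energy brings an 11.1 kcal/mol barrier above the separated molecules, in electronic energy with zero-point energy at ωB97M-V/def2-TZVP//B3LYP-D3(BJ)/def2-SVP in the gas phase.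

The enthalpy of activation is the difference in enthalpy between the saddle point and the starting molecules, with zero-point and thermal energy counted in. The next rung is a 10.0 kcal/mol barrier above the separated molecules, in enthalpy at ωB97M-V/def2-TZVP//B3LYP-D3(BJ)/def2-SVP in the gas phase. Then comes a 25.1 kcal/mol barrier above the separated molecules, in free energy (harmonic, 1 atm) at ωB97M-V/def2-TZVP//B3LYP-D3(BJ)/def2-SVP in the gas phase. Treating the low modes differently gives a 25.6 kcal/mol barrier above the separated molecules, in free energy (low modes after Grimme, 1 atm) at ωB97M-V/def2-TZVP//B3LYP-D3(BJ)/def2-SVP in the gas phase. The standard state is the last variable, with a 23.2 kcal/mol barrier above the separated molecules, in free energy (harmonic, 1 M) at ωB97M-V/def2-TZVP//B3LYP-D3(BJ)/def2-SVP in the gas phase and a 23.7 kcal/mol barrier above the separated molecules, in free energy (low modes after Grimme, 1 M) at ωB97M-V/def2-TZVP//B3LYP-D3(BJ)/def2-SVP in the gas phase.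

The same saddle point can also be reached from a second starting point. That count opens with a 14.6 kcal/mol barrier above the complex of the two partners, in electronic energy at ωB97M-V/def2-TZVP//B3LYP-D3(BJ)/def2-SVP in the gas phase. Its enthalpy counterpart is a 14.2 kcal/mol barrier above the complex of the two partners, in enthalpy at ωB97M-V/def2-TZVP//B3LYP-D3(BJ)/def2-SVP in the gas phase. Its free-energy counterpart is an 18.0 kcal/mol barrier above the complex of the two partners, in free energy (harmonic, 1 atm) at ωB97M-V/def2-TZVP//B3LYP-D3(BJ)/def2-SVP in the gas phase. The gap between the two zeros is a quantity of its own. Counted from the complex of the two partners the barrier in electronic energy at B3LYP-D3(BJ)/def2-SVP in the gas phase is 8.4 kcal/mol higher than counted from the separated molecules. The depth of the complex is no sharp number here: in a double-zeta basis close partners borrow each other's basis functions, and that lowers both the complex and the transition state by a few kcal/mol against the separated molecules.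

The path ends with a reaction energy that comes to -26.8 kcal/mol between the minima at the two ends of the path, in electronic energy at ωB97M-V/def2-TZVP//B3LYP-D3(BJ)/def2-SVP in the gas phase. The calculation reports a reaction energy that comes to -15.9 kcal/mol between the minima at the two ends of the path, in electronic energy at B3LYP-D3(BJ)/def2-SVP in the gas phase. The two sides show a reaction energy that comes to -32.4 kcal/mol between the separate, relaxed molecules of the two sides, in electronic energy at ωB97M-V/def2-TZVP//B3LYP-D3(BJ)/def2-SVP in the gas phase. The blind forecast of -27.0 kcal/mol for the reaction energy in electronic energy between the separate, relaxed molecules of the two sides at ωB97M-V/def2-TZVP//B3LYP-D3(BJ)/def2-SVP in the gas phase turned out 5.4 kcal/mol too high.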